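`c1cc[n:4]cc1.O=[N+]([O-])c1ccc([CH2:9][Cl:2])cc1`

Two bonds have to change: N4-C9 forms and C9-Cl2 breaks. The reaction as drawn is `c1cc[n:4]cc1.O=[N+]([O-])c1ccc([CH2:9][Cl:2])cc1>>O=[N+]([O-])c1ccc([CH2:9][n+:4]2ccccc2)cc1.[Cl-:2]`. The step drawn here, read from left to right, is a Menshutkin-type alkylation of an azine at nitrogen by an alkyl halide.

The left side holds two neutral molecules. In the first, N4 is the one nitrogen of a six-membered ring with five carbons, and it bears no hydrogen and no substituent. In the second, a benzene ring carries two groups at opposite ring positions: a nitro group and the methylene carbon C9, which holds Cl2 and two hydrogens.

The right side holds two ions. In the cation, N4 has a positive formal charge and is bonded to C9 and to its two ring carbons, and the nitro group stands where it stood. The anion is Cl2 alone, with a negative formal charge. C9 is the atom common to both changing bonds: on the left it is joined to the benzene ring, Cl2 and two hydrogens, on the right to the benzene ring, N4 and two hydrogens. The number of bonds at C9 is four on both sides. The ring of N4 and the benzene ring stay closed throughout.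

The energies need a convention: barriers are counted from the complex of the two partners; unless something else is named they are given in electronic energy, in a conductor-like polarizable continuum model of acetonitrile, at B3LYP-D3(BJ)/ma-def2-SVP (with p functions on hydrogen); the geometries were optimised in that medium too. For the bonds, the bond orders are of Wiberg's kind, in the IAO basis and the charges are IAO charges. The path has a single stage.

How high is the barrier to the exchange at C9? The calculation finds a 13.6 kcal/mol barrier in electronic energy above the complex of the two partners at B3LYP-D3(BJ)/ma-def2-SVP (with p functions on hydrogen) in a conductor-like polarizable continuum model of acetonitrile. Beside it stands a 21.0 kcal/mol barrier in electronic energy above the complex of the two partners at ωB97M-V/def2-TZVP//B3LYP-D3(BJ)/ma-def2-SVP (with p functions on hydrogen) in a conductor-like polarizable continuum model of acetonitrile.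

With the height settled, the position of that summit comes next. Where does the transition state lie? The transition state comes at 41% of the stretch of the path in which the bonds change. Judged by how far the bond changes have come, the transition state is early.

The two changing bonds can now be read at C9. How long are N4-C9 and C9-Cl2, and what are their bond orders, once the transition state is passed? 49% into the stretch of the path in which the bonds change, the electronic energy at B3LYP-D3(BJ)/ma-def2-SVP (with p functions on hydrogen) in a conductor-like polarizable continuum model of acetonitrile stands at 13.1 kcal/mol above the complex of the two partners; N4-C9 is 2.14 Å long (bond order 0.35), C9-Cl2 is 2.40 Å long (0.37).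

The atoms to look at next remain N4, C9 and Cl2. 99% into that stretch the energy stands at -8.5 kcal/mol; N4-C9 is 1.61 Å long (bond order 0.85), C9-Cl2 is 2.89 Å long (0.04).

At 99% of that stretch the path is not yet at its end: the energy there lies 11.3 kcal/mol above the minimum at the product end of the path. The step as a whole has a reaction energy of -19.8 kcal/mol in electronic energy between the minima at the two ends of the path at B3LYP-D3(BJ)/ma-def2-SVP (with p functions on hydrogen) in a conductor-like polarizable continuum model of acetonitrile.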